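`C[CH:3](C)[C:2](=O)/[C:6](N)=[CH:8]/N`

Both reactants are drawn with the same skeleton. An isopropyl carbon, C3, is bonded to a carbonyl carbon, C2; C2 is bonded to C6; and C6 is doubly bonded to C8, which bears an amino group. The amino member is `C[CH:3](C)[C:2](=O)/[C:6](N)=[CH:8]/N` and the hydrogen member is `C[CH:3](C)[C:2](=O)/[CH:6]=[CH:8]/N`. The one position that varies is C6, which carries a second amino group in the former and a hydrogen in the latter. C6 itself neither receives nor gives up a bond to C3. It stands between C2 and C8, the two atoms that do.

Written out for the amino member, the step is `C[CH:3](C)[C:2](=O)/[C:6](N)=[CH:8]/N>>C[CH:3](C)[CH:8](N)[C:6](N)=[C:2]=O`. C3-C8 forms and C3-C2 breaks. In the product C2 is the central carbon of a ketene unit and C8 is a saturated carbon that keeps its amino group. The four reacting atoms C3, C2, C6 and C8 form a ring at the transition state.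

From the structures alone the forecaster reasoned that the three-carbon unit would carry its charge at C2 and C8 and would largely spare C6. It therefore expected a group on C6 to have a weak direct influence on the transition state. The forecaster thought that the main effect would sit in the reactant. It argued that two amino groups on one double bond would work against each other and would make that reactant less stable. The forecaster pictured this tension as gone in the product, and it expected the transition state to share part of the relief. The forecaster concluded that the amino member should have the lower barrier of the two.

A convention is needed at this point: unless something else is named, an energy here is an electronic energy at B3LYP-D3/TZVP in the gas phase, and a barrier is counted from the reactant as the data set optimised it on its own. The energies are the RGD1 data set's own, at B3LYP-D3/TZVP; the set assigned each saddle point to its reaction with a trained classifier and reports no path followed from any of them at a DFT level; bond orders and charges are ours, at B3LYP-D3(BJ)/def2-SVP on the data set's geometries. On the two barriers: the blind forecast that the amino member would have the lower barrier does not hold: the barrier in electronic energy at B3LYP-D3/TZVP in the gas phase (above the reactant as the data set optimised it on its own) for the amino member, 76.2 kcal/mol, is higher than that for the hydrogen member, 73.4 kcal/mol. As the calculation gives it, the barrier in electronic energy at B3LYP-D3/TZVP in the gas phase (above the reactant as the data set optimised it on its own) of the amino member lies 2.8 kcal/mol above that of the hydrogen member. On the size of the gap: the blind forecast of 3.0 kcal/mol for the gap by which the amino member would lie below the other, both barriers taken in electronic energy at B3LYP-D3/TZVP in the gas phase (above the reactant as the data set optimised it on its own), came out 5.8 kcal/mol too large.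

The two product sides are compared next, and the calculation finds that the reaction energy in electronic energy at B3LYP-D3/TZVP in the gas phase (between the molecules of the two sides, each as the data set optimised it on its own) for the hydrogen member, 17.7 kcal/mol, is lower than that for the amino member, 26.1 kcal/mol.

The transition states follow, and here bond orders are Wiberg bond orders in the IAO basis and charges are IAO charges, at B3LYP-D3(BJ)/def2-SVP on the data set's geometries. On where they lie, the transition state is central in both members. Several descriptors can be dealt with at once: the two members are about the same in the mean share of their change in bond order that the two forming and breaking bonds have made, the charge on C3 and the synchronicity, all at the transition state.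

What remains is the charge on the two atoms that flank C6. At the carbon that receives the isopropyl group, the calculation finds that the charge on C8 at the transition state of the hydrogen member, 0.11 e, is more positive than that at the transition state of the amino member, 0.08 e. At the carbon that gives it up, the charge on C2 at the transition state of the amino member, 0.33 e, is more negative than that at the transition state of the hydrogen member, 0.37 e.

Which charge on C2 goes with the lower barrier in this pair? In this pair the lower barrier in electronic energy at B3LYP-D3/TZVP in the gas phase goes with the more positive charge on C2 at the transition state.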